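Which bonds have to be made and broken in `COC(=O)C[N+:7](=[CH2:4])[O-:1].CO[CH:8]=[CH2:9]>>COC(=O)C[N:7]1[CH2:4][CH2:9][C@H:8](OC)[O:1]1`, and what becomes of its barrier?

The step drawn here, read from left to right, is a 1,3-dipolar cycloaddition of a nitrone to an alkene.

Two new bonds form, C4-C9 and O1-C8, and each joins an end of one molecule to an end of the other. C4-N7 drops to a single bond, and C9-C8 drops to a single bond. The nitrone carries a positive formal charge on N7 and a negative formal charge on O1, and the product has neither charge. C4 is a methylene end, bonded to N7 by the double bond. N7 also bears O1 and a methylene group that links it to the methyl ester. In the methyl vinyl ether, C9 is the methylene end, and C8 bears the methoxy group and one hydrogen. The product is an isoxazolidine, a five-membered ring of N7, C4, C9, C8 and O1, and C8 is its stereocentre, with the configuration as drawn. The saddle point of this step has the reacting atoms in a ring of five atoms, and its shape is endo, with methoxy as the reference group.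

As its zero a barrier has the separated molecules; a solvent model enters by single points alone, on the geometries optimised in the gas phase; barriers are told in electronic energy, at B3LYP-D3(BJ)/def2-SVP. For this step a barrier of 6.3 kcal/mol in a conductor-like polarizable continuum model of acetonitrile stands beside one of 5.6 kcal/mol in the SMD (solvation model based on density) continuum model of acetonitrile, a shift of -0.7 kcal/mol with the change of model. Taking the 513 counted steps of the class together, the median of the shifts is -0.6 kcal/mol, and -1.0 kcal/mol to -0.1 kcal/mol is the span of eight in ten; this step belongs to those counted and lies within that span. For a further step that belongs to this class, take 0.6 kcal/mol off its barrier in the conductor-like model of acetonitrile to estimate the one in the SMD model of acetonitrile, in most cases within 0.5 kcal/mol (so far does the span reach from its median); the margin tells how well the one model's barrier can stand in for the other's, nothing on either model's accuracy; at 0.5 kcal/mol the margin is over half of the median's 0.6 kcal/mol: the rule says which way the barrier shifts rather than how far. Worked through for this step, 6.3 kcal/mol less 0.6 kcal/mol equals 5.7 kcal/mol, beside 5.6 kcal/mol computed in the SMD model of acetonitrile, and that leaves 0.1 kcal/mol, inside the margin; without the 0.6 kcal/mol of the rule the gap is 0.7 kcal/mol.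

How often such an estimate holds was counted on some computed cases of the class; for further cases it may hold less often.

On the same geometries the more reliable ωB97M-V/def2-TZVP puts this step's gas-phase barrier 7.4 kcal/mol higher than B3LYP-D3(BJ)/def2-SVP does.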